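`C[NH:9][C:7](=[O:2])[CH2:6][CH:5]=O`

Before any barrier is believed, the bonds have to be named. N9-C5 forms; C6-C5 breaks and N9-C7 breaks. The starting molecule is `C[NH:9][C:7](=[O:2])[CH2:6][CH:5]=O`, in which the amide carbon C7 carries O2 and N9 and is joined through the methylene C6 to the aldehyde carbon C5. The nitrogen leaves C7 and takes up C5, while C5 gives up C6. What remains of the chain is `[O:2]=[C:7]=[CH2:6]`, where C6-C7 rises to a double bond, and the nitrogen fragment becomes `C[NH:9][CH:5]=O`. At the saddle point four of the five labelled atoms, N9, C7, C6 and C5, form a ring, and O2 stands outside that ring.

What has to be known next? How high does this exchange of partners lie, and from which point is the height counted? A convention is needed before any figure can be read: what follows is electronic energy at B3LYP-D3(BJ)/def2-SVP in the gas phase wherever nothing else is named, with each barrier counted from the minimum at the reactant end of the path. All geometries, the saddle point and the minima on either side of it, were optimised at that level, and every other level enters as a single point on them.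

A sceptic then asks how far the figure depends on the level named beside it. Which value does each of the three levels give for the same climb? In answer, with the saddle point and the minima on both sides kept as optimised at B3LYP-D3(BJ)/def2-SVP, the barrier in electronic energy above the minimum at the reactant end of the path in the gas phase comes to 56.8 kcal/mol at B3LYP-D3(BJ)/def2-SVP, 58.2 kcal/mol at B3LYP/def2-SVP and 56.4 kcal/mol at M06-2X/def2-TZVP.

Does the energy between the two ends of the path carry the same kind of dependence? At the geometry's own level the calculation finds a reaction energy in electronic energy between the minima at the two ends of the path at B3LYP-D3(BJ)/def2-SVP in the gas phase that comes to 22.6 kcal/mol. Next in the order of names comes a reaction energy in electronic energy between the minima at the two ends of the path at B3LYP/def2-SVP//B3LYP-D3(BJ)/def2-SVP in the gas phase that comes to 21.9 kcal/mol. The third level yields a reaction energy in electronic energy between the minima at the two ends of the path at M06-2X/def2-TZVP//B3LYP-D3(BJ)/def2-SVP in the gas phase that comes to 21.5 kcal/mol.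

What remains open is the size of each shift in the barrier against the geometry's own level. For the variant of that level named next, going from B3LYP-D3(BJ)/def2-SVP to B3LYP/def2-SVP//B3LYP-D3(BJ)/def2-SVP, in electronic energy in the gas phase, raises the barrier, counted from the minimum at the reactant end of the path, by 1.4 kcal/mol. For the remaining level, going from B3LYP-D3(BJ)/def2-SVP to M06-2X/def2-TZVP//B3LYP-D3(BJ)/def2-SVP, in electronic energy in the gas phase, moves the barrier, counted from the minimum at the reactant end of the path, by 0.3 kcal/mol, which counts as about the same.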